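Two bonds have to be made in `Clc1ccccc1[N:4]=[N+:1]=[N-:2].c1coc([C:8]#[CH:7])n1>>Clc1ccccc1-[n:4]1[n:1][n:2][c:8](-c2ncco2)[cH:7]1`: N4-C7 and N2-C8. No bond is drawn as broken. The azide chain N4, N1, N2 and the alkyne carbons C7 and C8 close into a five-membered ring, and the oxazole ring stays on C8.

That drawing is the 2-chlorophenyl member, built from `[N-:2]=[N+:1]=[N:4]c1ccccc1Cl` and `[CH:7]#[C:8]c1ncco1`. In the methylsulfonyl member, the same alkyne meets `CS(=O)(=O)[N:4]=[N+:1]=[N-:2]`. The group on N4 is what changes, and nothing else. It stands directly on an atom that gains a bond: N4 is one end of N4-C7, while N2 lies two bonds away from N4.

How high is the barrier in each member? Unless something else is named, an energy here is an electronic energy at ωB97M-V/def2-TZVP on geometries from B3LYP-D3(BJ)/def2-SVP in the gas phase and a barrier is counted from the separated molecules. In the calculation, from the methylsulfonyl member to the 2-chlorophenyl member the barrier in electronic energy above the separated molecules at ωB97M-V/def2-TZVP//B3LYP-D3(BJ)/def2-SVP in the gas phase goes down by 2.8 kcal/mol, from 20.3 kcal/mol to 17.5 kcal/mol.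

What happens at each transition state? The group sits on N4, and the bond to ask about next is N4-C7. How far has it come beside N2-C8 in each member? The bond orders are of Wiberg's kind, in the IAO basis, at B3LYP-D3(BJ)/def2-SVP. As the calculation has it, at the transition state of the methylsulfonyl member, N4-C7 and N2-C8 are about equally far along, and N4-C7 and N2-C8 are about equally far along at the transition state of the 2-chlorophenyl member.

And how do the two members compare, bond by bond, N4-C7 on the substituted nitrogen and then N2-C8 at the other end of the azide? Set side by side, the two members are about the same in the mean share of their change in bond order that the two forming bonds have made, the share of its change in bond order that N4-C7 has made, the share of its change in bond order that N2-C8 has made and the synchronicity, all at the transition state.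

Where on the path does the saddle point lie? In both computed paths, the transition state is early in both members.

Where does the step end? Each member arrives at a ring with its group on N4: `Clc1ccccc1-n1cc(-c2ncco2)nn1` and `CS(=O)(=O)n1cc(-c2ncco2)nn1`. For these two products, the reaction energy in electronic energy between the separate, relaxed molecules of the two sides at ωB97M-V/def2-TZVP//B3LYP-D3(BJ)/def2-SVP in the gas phase for the methylsulfonyl member, -68.9 kcal/mol, is higher than that for the 2-chlorophenyl member, -76.9 kcal/mol.

What do the two barriers come to at the level that produced the geometries? In the calculation, the barrier in electronic energy above the separated molecules at B3LYP-D3(BJ)/def2-SVP in the gas phase for the 2-chlorophenyl member, 13.1 kcal/mol, is lower than that for the methylsulfonyl member, 14.9 kcal/mol.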